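`C(=O)([C@@H](C)CCC[C@@]1(C)[C@H]2CC[C@](O2)(CO1)[C:5](=O)[O-:6])CC=C(C)C.C=C[CH2:7][Br:2]`

Notes to self on this step: O6-C7 has to form and C7-Br2 has to break, as drawn here: `C(=O)([C@@H](C)CCC[C@@]1(C)[C@H]2CC[C@](O2)(CO1)[C:5](=O)[O-:6])CC=C(C)C.C=C[CH2:7][Br:2]>>O1C[C@@]2([C:5](=O)[O:6][CH2:7]C=C)O[C@H](CC2)[C@]1(C)CCC[C@H](C)C(CC=C(C)C)=O.[Br-:2]`

In kind, the step is a displacement of halide from an alkyl halide by a carboxylate.

What sits on the reacting atoms? O6 is one of the two oxygens on C5, and it carries the formal negative charge of the carboxylate. C5 hangs on a ring carbon that has no hydrogen and also bears a ring oxygen. The core of the substrate holds a six-membered ring and a five-membered ring that share three atoms, one of them an oxygen. The ketone and the carbon-carbon double bond of the substrate sit in a side chain on another ring carbon, and neither changes in the drawing. On the other partner, C7 is a methylene carbon with Br2 on one side and a vinyl carbon on the other.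

Open questions: how long are the two reacting bonds at the transition state, how much bond order does each carry there, what happens at C5-O6, which partner gives up charge, and how high does the barrier lie?

Lengths come next. For the bond that breaks, the calculation shows C7-Br2 measuring 1.99 Å at the path's reactant end. The saddle point shows 2.08 Å for O6-C7 and 2.45 Å for C7-Br2 in the transition structure. The finished ester linkage has an O6-C7 length of 1.45 Å at the end of the path.

Now the bonding itself. A note for later: Wiberg bond orders and charges are those of GFN2-xTB. The optimised saddle point carries an O6-C7 bond order of 0.27 in the transition structure and a C7-Br2 bond order of 0.49.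

C5-O6 is drawn single on both sides of the arrow, so the drawing is silent on it. The same saddle point has a C5-O6 bond order of 1.44.

Which partner gives up charge? Here the substrate has given up charge at the saddle point, and the allyl bromide has taken up charge at the saddle point.

Last question, the height of the climb.

Both energies and geometries were taken from a neural network potential, OrbMol v2.

One convention: counting starts at the two partners' complex, in gas-phase electronic energy, unless noted.

This step has a 13.3 kcal/mol barrier. The path was followed from one initial conformer. The potential was built to copy ωB97M-V in def2-TZVPD.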